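`Cl[C:7]1=[CH:13][CH:1]=[CH:8][CH2:6][CH2:4]1.O=C1OC(=O)[CH:5]=[CH:2]1`

A chlorine on C7 and a carbonyl group on each of the alkene carbons C5 and C2 are the groups to look at in `Cl[C:7]1=[CH:13][CH:1]=[CH:8][CH2:6][CH2:4]1.O=C1OC(=O)[CH:5]=[CH:2]1>>Cl[c:7]1[cH:13][cH:1][cH:8][cH:6][cH:4]1.O=C1OC(=O)[CH2:5][CH2:2]1`. The step drawn here, read from left to right, is a transfer of two hydrogens from a dihydroarene to an alkene, drawn as one step. The dihydroarene `Cl[C:7]1=[CH:13][CH:1]=[CH:8][CH2:6][CH2:4]1` is a six-membered carbon ring with a chlorine on C7 and two drawn double bonds, C7-C13 and C1-C8, linked through C13-C1, which is drawn single. Its two saturated ring carbons, C6 and C4, are neighbours. Each of them carries two hydrogens, and one of each pair is transferred: H6 on C6 and H4 on C4. C4 is bonded to C7, the carbon with the chlorine. C6 is bonded to C8, a ring carbon with one hydrogen and no other group. The alkene `O=C1[CH:2]=[CH:5]C(=O)O1` is maleic anhydride, a five-membered ring of four carbons and one oxygen, with two carbonyl groups bound to that ring oxygen. C5 and C2 are joined by the double bond, each has one hydrogen, and each is bonded to one carbonyl carbon. Two bonds break, H6-C6 and C4-H4, and two form, H6-C2 and H4-C5. On the alkene side, C2-C5 drops to a single bond. In the six-membered ring, C6-C4, C6-C8, C4-C7 and C13-C1 gain double-bond character, and C7-C13 and C1-C8, drawn double in the diene, become bonds of a benzene ring. What is new on the right is that benzene ring in chlorobenzene, `Cl[c:7]1[cH:13][cH:1][cH:8][cH:6][cH:4]1`, with one hydrogen each on C4 and C6, and a saturated anhydride ring in succinic anhydride, `O=C1[CH2:2][CH2:5]C(=O)O1`, where C5 and C2 each bear two hydrogens. Both barriers count from the separated molecules, at B3LYP-D3(BJ)/def2-SVP, with geometries and harmonic frequencies of that level, as ideal gases at 298.15 K and 1 atm each; in this class two molecules meet at the saddle point. The Gibbs free energy of activation is the electronic barrier plus the changes in zero-point energy and thermal enthalpy, plus the entropy term, which is minus the temperature times the change in entropy. 18.3 kcal/mol in electronic energy, 26.7 kcal/mol in free energy: a correction of +8.4 kcal/mol. The entropy term alone comes to +12.2 kcal/mol: at the saddle point two molecules move as one unit, and free motion has turned into vibration. 33 reactions of the class are counted: their median correction is +8.8 kcal/mol, and four of five run from +8.5 kcal/mol to +9.8 kcal/mol; here it lies under that range. For a further reaction of the class: its electronic barrier plus 8.8 kcal/mol, margin 1.0 kcal/mol: enough in at least four of five counted reactions. Here: 27.1 kcal/mol by the sum, 26.7 kcal/mol by the calculation: 0.4 kcal/mol apart, inside the margin; the margin is the longer of that range's two sides from the median, so a reaction beyond the end nearer the median can still lie inside it. On the same geometries the more reliable ωB97M-V/def2-TZVP gives this step an electronic barrier of 30.0 kcal/mol.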